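Which bonds are made and which are lost between the two sides of `CC(=O)OC[C:6]#[N+:7][CH-:2][C:1](C)=[CH2:3]>>CC(=O)OC[C:6]1=[N:7][CH:2]=[C:1](C)[CH2:3]1`, and what reaction energy does the calculation give for this step?

C6 carries an acetoxymethyl group, a methylene linked through oxygen to an acetyl group, while C3 is the methylene end of an alkene whose inner carbon, C1, carries a methyl group. As drawn, from left to right, this step is a 1,5-electrocyclisation of a C-vinyl nitrile ylide.

The reactant `[CH2:3]=[C:1](C)[CH-:2][N+:7]#[C:6]COC(C)=O` is an open chain, neutral overall, with two formal charges on neighbouring atoms: N7 is positive and carries a triple bond to carbon, and C2, which bears one hydrogen, is negative. Within the vinyl part, C2-C1 is drawn single and C1-C3 double.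

The product `CC(=O)OCC1=NC=C(C)C1` is a five-membered ring of one nitrogen and four carbons, and it has no formal charges.

The one new bond is C6-C3, and it closes the ring. C1-C3 drops to a single bond and C2-C1 rises to a double bond. The triple bond at nitrogen appears on the product side as a carbon-nitrogen double bond within the ring. The formal charges on N7 and C2 are gone.

Everything here is at B3LYP-D3(BJ)/def2-SVP in the gas phase, the geometries and harmonic frequencies too; the two reaction energies told here are taken between the reactant and the product, each at its lowest located minimum, as the product side's energy less the reactant side's; in this class one molecule becomes another; free energies are for ideal gases at 298.15 K, each species at 1 atm. The correction of this step is +3.0 kcal/mol: its reaction energy is -38.9 kcal/mol in electronic energy and -35.9 kcal/mol in free energy. By itself the entropy term is +1.9 kcal/mol: no molecule is gained or lost, so little free motion is traded for vibration or back; the rest of the correction, +1.1 kcal/mol, is zero-point energy and thermal enthalpy. Taking every class together, over 14,077 computed steps in which one molecule becomes another, none larger than 26 non-hydrogen atoms, 0.0 kcal/mol is the median correction, and from -1.7 kcal/mol to +2.8 kcal/mol lie four in five; for any such step of a class not counted here the electronic reaction energy stands as the estimate; margin 2.8 kcal/mol. In this class by itself 99 steps are counted: a median correction of +3.4 kcal/mol, with four in five from +2.6 kcal/mol to +4.0 kcal/mol; this step lies inside that range. The class's rule gives a further step's reaction energy in free energy as its electronic reaction energy plus 3.4 kcal/mol, give or take 0.8 kcal/mol, as far as that range reaches from the median; both margins are on the correction between the two kinds of energy, neither on the level's own error. Here the rule by the count of molecules leaves -38.9 kcal/mol as it stands, and the calculation gives -35.9 kcal/mol: a gap of 3.0 kcal/mol, outside that rule's margin of 2.8 kcal/mol. The class's rule on this step: -38.9 kcal/mol plus 3.4 kcal/mol gives -35.5 kcal/mol, 0.4 kcal/mol from the computed -35.9 kcal/mol, inside the class's margin of 0.8 kcal/mol; here the class's rule comes nearer. With the geometries unchanged, a better level, ωB97M-V/def2-TZVP, gives this step an electronic reaction energy of -46.6 kcal/mol.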